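`O[C:8](O)=[CH2:9].N#C[CH2:6][CH3:4]`

Read off the drawing: two hydroxyl groups sit on C8, which is double-bonded to C9, a methylene end; on the other molecule a cyano group sits on C6, and C4 next to it is a methyl carbon. The step as drawn: `O[C:8](O)=[CH2:9].N#C[CH2:6][CH3:4]>>N#C[CH:6]=[CH2:4].O[CH:8](O)[CH3:9]`. Sorted by what happens to the bonds, this step stands with steps that start from two molecules, from a public data set, recomputed at one level, in which likewise two carbon-hydrogen bonds form, two carbon-hydrogen bonds break, a carbon-carbon single bond becomes a double bond and a carbon-carbon double bond becomes a single bond. Of a structure only the changing bonds, and which of them have an atom in common, decide on membership; 10 non-hydrogen atoms is the largest member's size.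

One partner, `[CH2:9]=[C:8](O)O`, is an alkene diol with both hydroxyl groups on the same carbon. The other, `[CH3:4][CH2:6]C#N`, is propanenitrile, with C6 and C4 as its two saturated chain carbons. The two hydrogens that change place, H6 on C6 and H4 on C4, stand on neighbouring carbons. H6-C6 breaks and C8-H6 forms. H4-C4 breaks and C9-H4 forms. Note the pairing: the hydrogen from the carbon with the cyano group ends on the carbon with the hydroxyl groups, and the hydrogen from the methyl carbon ends on the methylene end. In the same step C6-C4 rises to a double bond and C8-C9 drops to a single bond. At the saddle point the reacting atoms form a ring of six atoms: C6, H6, C8, C9, H4 and C4. New in the products: `[CH2:4]=[CH:6]C#N` is acrylonitrile, with C6 and C4 now alkene carbons, and in the geminal diol `[CH3:9][CH:8](O)O`, C8 bears the former H6 and C9 is a methyl carbon.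

In this class two molecules meet at the saddle point; its barriers here are measured from the separated molecules, at B3LYP-D3(BJ)/def2-SVP, gas phase, on that level's own geometries and harmonic frequencies. Vibrations keep half a quantum each even at absolute zero: the zero-point energy; its change on the way to the saddle point goes into the barrier. This step's barrier is 49.9 kcal/mol in electronic energy and 46.3 kcal/mol with zero-point energy: a correction of -3.6 kcal/mol. Counted over 74 of the class's steps, the correction has a median of -3.3 kcal/mol; the middle four fifths reach from -4.0 kcal/mol to -2.7 kcal/mol; the step told here lies inside that range. With 3.3 kcal/mol taken off, the electronic barrier met the barrier with zero-point energy within 0.7 kcal/mol in at least four of five counted steps; the same serves for a further step of the class. On this step the rule predicts 46.6 kcal/mol, the calculation finds 46.3 kcal/mol, 0.3 kcal/mol away, inside the margin.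

How often such an estimate holds was counted on some computed cases of the class; for further cases it may hold less often.

With the geometries unchanged, a better level, ωB97M-V/def2-TZVP, gives this step an electronic barrier of 59.2 kcal/mol.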